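The bonds to be made in `[BH3-:1][NH3+:2].FC(F)(F)c1ccc([C:5](C(F)(F)F)=[O:3])cc1>>[BH2:1][NH2:2].FC(F)(F)c1ccc([C@@H:5](C(F)(F)F)[OH:3])cc1` are H2-O3 and H1-C5, and those to be broken are H2-N2 and B1-H1. In the same step C5-O3 drops to a single bond. Each of the four bonds that form or break ends at a hydrogen: H1 leaves B1 for C5, and H2 leaves N2 for O3.

One reactant is ammonia borane, `[BH3-:1][NH3+:2]`. B1 carries three hydrogens, H1 among them, and N2 carries three hydrogens, H2 among them. The drawing places a formal negative charge on B1 and a formal positive charge on N2. The other reactant is the ketone `[O:3]=[C:5](c1ccc(C(F)(F)F)cc1)C(F)(F)F`. C5 is its carbonyl carbon, double-bonded to O3, and it also bears a trifluoromethyl group and a benzene ring. That ring carries a second trifluoromethyl group para to C5.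

On the product side stand `[BH2:1][NH2:2]` and the alcohol `[OH:3][C@@H:5](c1ccc(C(F)(F)F)cc1)C(F)(F)F`. B1 has given up H1, N2 has given up H2, and the drawn formal charges on both atoms are gone. B1-N2 joins these two atoms and is drawn as a single bond on both sides. In the alcohol C5 bears four different groups: the former H1, the hydroxyl group made of O3 and the former H2, the trifluoromethyl group and the ring. C5 is therefore a stereocentre, and the drawing gives one enantiomer.

All of these changes belong to one reaction step, with one saddle point between the reactants and the products. The structures fix which bonds are at stake, and they leave the height of that saddle point open. How high is it?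

Each number in a solvent rests on single points at the gas-phase geometries, in electronic energy at B3LYP-D3(BJ)/def2-SVP, and is set against the gas phase; the barrier is counted from the complex of the two partners; up to 0.5 kcal/mol counts as about the same. The saddle point in question is the one that carries H1 towards C5 and H2 towards O3. The calculation gives this step a barrier of 6.5 kcal/mol in the gas phase. In acetonitrile the conductor-like model raises the barrier by 2.3 kcal/mol and SMD raises it by 3.7 kcal/mol. In toluene the conductor-like model raises the barrier by 1.3 kcal/mol and SMD raises it by 1.6 kcal/mol. Acetonitrile leaves the barrier 1.0 kcal/mol above where toluene leaves it, both in the conductor-like model. By charge is meant the IAO charge. The named atoms are B1 and N2 of ammonia borane, C5 and O3 of the carbonyl group, and the hydrogens H2 and H1; at them H2-O3 and H1-C5 form, H2-N2 and B1-H1 break, and C5-O3 drops to a single bond. Signs aside, the named atoms bear 0.11 e less charge at the transition state than at the reactant end of the path. In every 100 steps computed alike whose named atoms bear over 0.10 e less charge, signs aside, at the transition state, acetonitrile in the conductor-like model lowers the barrier in 31, raises it in 34 and leaves it about the same in 35: this step belongs to the 34 with the higher barrier; in SMD acetonitrile raises this step's barrier.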